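Question: what happens to the bonds along the path of the step `CCOC(=O)[C:6]#[N+:1][O-:2].CC(=O)[C:8]#[CH:5]>>CCOC(=O)[c:6]1[n:1][o:2][cH:5][c:8]1C(C)=O`, from the reactant end to the product end?

The reacting atoms form a ring of five: C6, N1 and O2 belong to `CCOC(=O)[C:6]#[N+:1][O-:2]`, C8 and C5 to `[CH:5]#[C:8]C(C)=O`. Going round it, the sequence is C6, N1, O2, C5, C8 and back to C6. In `CCOC(=O)[C:6]#[N+:1][O-:2]`, C6 bears the ester group and is drawn with a triple bond to N1, which carries the positive formal charge, while O2 carries the negative one. In `[CH:5]#[C:8]C(C)=O`, C8 bears the acetyl group, C5 bears a hydrogen, and C8-C5 is drawn as a triple bond. Two bonds form: C6-C8 joins the two carbons, and O2-C5 joins the oxygen to the terminal carbon. The product `CCOC(=O)[c:6]1[n:1][o:2][cH:5][c:8]1C(C)=O` holds a five-membered ring, with the ester group on C6, the acetyl group on C8 and the hydrogen on C5. C6-N1, N1-O2 and C8-C5 stand in that ring.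

As drawn, from left to right, this step is a 1,3-dipolar cycloaddition of a nitrile oxide to an alkyne.

Here the level is B3LYP-D3(BJ)/def2-SVP in the gas phase, energies are told in electronic energy and a barrier is measured from the complex of the two partners, save where something else is named. The charges are IAO charges and the bond orders are of Wiberg's kind, in the IAO basis.

Along the path, the atoms to watch are the two pairs that must join, C6 with C8 and O2 with C5.

Where does the transition state lie? The transition state lies at 25% of the stretch of the path in which the bonds change. The bonds to look at there are C6-C8 and O2-C5: at 25% of the stretch of the path in which the bonds change, the electronic energy at B3LYP-D3(BJ)/def2-SVP in the gas phase is 13.7 kcal/mol above the complex of the two partners, with C6-C8 at 2.24 Å (bond order 0.25), O2-C5 at 2.29 Å (0.22).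

How high is the barrier at that point? The calculation gives a barrier that comes to 13.7 kcal/mol above the complex of the two partners, in electronic energy at B3LYP-D3(BJ)/def2-SVP in the gas phase. Beside it stands a barrier that comes to 15.7 kcal/mol above the complex of the two partners, in electronic energy at ωB97M-V/def2-TZVP//B3LYP-D3(BJ)/def2-SVP in the gas phase.

How far have the two forming bonds come at the transition state? At the transition state the two forming bonds stand, on average, at 19% of their change in bond order; under 40% counts as early and over 60% as late, so it is early; the per cent of the stretch measures something else, the place on the way. The path has a single stage.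

How do C6-C8 and O2-C5 stand at the close of the stretch in which the bonds change? At 97% of the stretch of the path in which the bonds change, the electronic energy at B3LYP-D3(BJ)/def2-SVP in the gas phase is 63.4 kcal/mol below the complex of the two partners, with C6-C8 at 1.49 Å (bond order 1.15), O2-C5 at 1.45 Å (1.07).

The point at 97% of that stretch is not the path's end: its energy stands 11.9 kcal/mol above the minimum at the product end of the path. The step has a reaction energy that comes to -75.3 kcal/mol between the minima at the two ends of the path, in electronic energy at B3LYP-D3(BJ)/def2-SVP in the gas phase.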